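What could the forecaster see? It saw the structures, the bonds that change, the level and the medium. It saw no number of the calculation. I start where it started, with the drawing: `CC(C)/[CH:6]=[S+:7]/[O-:3].CCC[C:8]#[C:1]C>>CCC[C:8]1=[C:1](C)[C@H:6](C(C)C)[S:7][O:3]1`. The step drawn here, read from left to right, is a 1,3-dipolar cycloaddition of a sulfine (a thiocarbonyl oxide) to an alkyne. Partner A is `CC(C)/[CH:6]=[S+:7]/[O-:3]`, which bears O3, C6 and S7, and partner B is `C[C:1]#[C:8]CCC`, which bears C1 and C8.

I read the atoms off one at a time. C6 carries an isopropyl group and is doubly bonded to S7. S7 carries O3. C1 carries a methyl group, C8 carries a propyl group, and a triple bond joins those two carbons. Two bonds form: C6-C1 and O3-C8. The product has a five-membered ring of C6, S7, O3, C8 and C1, with a double bond between C1 and C8 and a single bond between C6 and S7.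

Now the forecaster's reasoning. The forecaster judged the alkyne unactivated. The forecaster thought the dipole moderate. The forecaster reasoned that these two features would fix the height of the barrier. The forecaster reasoned that O3 would be a reluctant end of the dipole. C6 should be the softer and more reactive end. So C6-C1 should be the shorter forming bond at the transition state, and O3-C8 should be noticeably longer. The forecaster concluded that both forming bonds would still be extended there. The transition state should sit roughly midway between the complex and the product.

I commit to the order of my questions. Height of the climb comes next. Energies are given in electronic energy at ωB97M-V/def2-TZVP//B3LYP-D3(BJ)/def2-SVP in the gas phase, unless something else is named, and a barrier is counted from the complex of the two partners. The calculation gives a barrier in electronic energy above the complex of the two partners at ωB97M-V/def2-TZVP//B3LYP-D3(BJ)/def2-SVP in the gas phase that comes to 27.2 kcal/mol. The blind forecast of 25.0 kcal/mol for the barrier in electronic energy above the complex of the two partners at ωB97M-V/def2-TZVP//B3LYP-D3(BJ)/def2-SVP in the gas phase came out 2.2 kcal/mol too low.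

Then the other end of the path. Next comes a -48.0 kcal/mol reaction energy in electronic energy between the minima at the two ends of the path at ωB97M-V/def2-TZVP//B3LYP-D3(BJ)/def2-SVP in the gas phase. Along the path the bonds change in one stage.

Now I look at the saddle point itself. Take C6-C1. The optimised structure has a C6-C1 distance of 2.23 Å at the transition state. The forecast of 2.25 Å for C6-C1 came out 0.02 Å too long, which counts as a hit.

Then the carbon-oxygen bond. The same structure has an O3-C8 distance of 2.19 Å. The forecast of 2.42 Å for O3-C8 came out 0.23 Å too long. For scale, I note a C6-C1 distance of 1.52 Å at the product end of the path and an O3-C8 distance of 1.37 Å.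

Which way does charge flow? The frontier orbitals come next: the HOMO of partner B at -6.7 eV at B3LYP-D3(BJ)/def2-SVP and the LUMO of partner A at -1.9 eV at B3LYP-D3(BJ)/def2-SVP. The gap from the HOMO of partner B to the LUMO of partner A at B3LYP-D3(BJ)/def2-SVP, 4.8 eV, is smaller than the gap from the HOMO of partner A to the LUMO of partner B at B3LYP-D3(BJ)/def2-SVP, 7.8 eV. Bond orders are Wiberg bond orders in the IAO basis and charges are IAO charges, at B3LYP-D3(BJ)/def2-SVP. I follow the electrons across. Partner B has given up 0.07 e of charge at the transition state, and partner A has taken up 0.07 e of charge at the transition state. At one reacting carbon I set a charge of -0.05 e on C8 at the reactant end of the path beside a charge of 0.04 e on C8 at the transition state.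

One question remains: how far have the bonds come? The transition state has C6-C1 with a bond order of 0.34 and O3-C8 with a bond order of 0.27. The bonds already present in the partners show C6-S7 with a bond order of 1.33, C1-C8 with a bond order of 2.41 and S7-O3 with a bond order of 1.15. On average the two forming bonds stand at 30% of their change in bond order. The blind forecast that the transition state would be central does not hold: this is an early transition state.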